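The question is which bonds change in `Fc1c(F)c(F)c([C:11]2=[CH:2][CH2:7][CH:4]=[CH:6][CH2:1]2)c(F)c1F>>Fc1c(F)c(F)c(-[c:11]2[cH:2][cH:7][cH:4][cH:6][cH:1]2)c(F)c1F.[H][H]`, and what barrier this step carries. The step drawn here, read from left to right, is a loss of dihydrogen from a cyclohexa-1,4-diene to an arene. H7-H1 has to be made, and H7-C7 and C1-H1 have to be broken: one bond forms and two break. The reactant is a six-membered carbon ring, and in ring order its atoms are C11, C2, C7, C4, C6 and C1, with C1 bonded back to C11. Two double bonds are drawn in it, C2-C11 and C6-C4. C7 and C1 are the two methylene carbons. C7 is bonded to C2 and C4, and C1 is bonded to C11 and C6, so each methylene carbon stands between the two double bonds. C7 carries H7 and one unnamed hydrogen; C1 carries H1 and one unnamed hydrogen. The two hydrogens that have to pair therefore sit on different carbons, and these carbons share no bond: one path between them runs through C2 and C11, the other through C4 and C6. C2, C4 and C6 each carry one hydrogen. C11 carries none and bears a pentafluorophenyl group, whose ring has a fluorine on each of the five carbons not bonded to C11. Of the two methylene carbons, C1 is the neighbour of C11, and C7 is bonded to no carbon bearing that group. Within the ring, C7-C2, C7-C4, C11-C1 and C1-C6, single as drawn in the reactant, gain double-bond character, and C2-C11 and C6-C4, double as drawn, lose part of theirs. New in the product is a benzene ring with the pentafluorophenyl group on C11, and one hydrogen on each of C7 and C1; beside it stands a dihydrogen molecule made of H7 and H1. B3LYP-D3(BJ)/def2-SVP for energies, geometries and harmonic frequencies alike, an ideal gas at 298.15 K and 1 atm; in this class one molecule passes through the saddle point, and barriers count from the reactant at its lowest located minimum. Added here are the changes in zero-point energy and thermal enthalpy and the entropy term, which is minus the temperature times the change in entropy. This reaction's barrier: 45.9 kcal/mol in electronic energy, 42.3 kcal/mol in free energy; the correction is -3.6 kcal/mol. 74 reactions of the class are counted: their median correction is -4.0 kcal/mol, and four of five run from -4.3 kcal/mol to -3.5 kcal/mol; here it lies inside that range. Taking 4.0 kcal/mol off the electronic barrier of each of these reactions gave the one in free energy to within 0.5 kcal/mol in at least four cases in five: the margin to keep. What the median correction gives here, 41.9 kcal/mol, misses the computed 42.3 kcal/mol by 0.4 kcal/mol: inside the margin.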